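A benzene ring carrying chlorine and a vinyl group share one carbon, and a trichloromethyl group sits on another, in this step: `Clc1cccc([C@@H:4]([CH:6]=[CH2:3])[O:1][C:5](C(Cl)(Cl)Cl)=[NH:9])c1>>Clc1cccc(/[CH:4]=[CH:6]/[CH2:3][NH:9][C:5](C(Cl)(Cl)Cl)=[O:1])c1`. As drawn, from left to right, this step is a [3,3]-sigmatropic rearrangement of an allylic imidate to an amide (the Overman type). In the reactant, C4 is a stereocentre. It bears one hydrogen, the aryl ring with its chlorine meta to the point of attachment, the vinyl group made of C6 and C3, and the oxygen O1. C6 bears one hydrogen and the terminal carbon C3 bears two. O1 links C4 to C5, and C5 holds the trichloromethyl group and a double bond to N9, which bears one hydrogen. The atoms N9, C5, O1, C4, C6 and C3 therefore lie in an open chain, with the nitrogen at one end and the methylene end of the vinyl group at the other. N9-C3 forms, a new bond between that nitrogen and that methylene carbon. O1-C4 breaks, and the oxygen parts from the carbon that holds the aryl ring. C5-O1 rises to a double bond, and N9-C5 drops to a single bond. C4-C6 rises to a double bond, and C6-C3 drops to a single bond. At the saddle point the reacting atoms form a ring of six atoms, a chair. What is new in the product is a carbonyl group at C5, an amide nitrogen N9 on the methylene carbon C3, and an alkene drawn trans with the aryl ring on C4, which has stopped being a stereocentre. Gas phase, electronic energies, barriers from the reactant at its lowest located minimum; the geometries come from B3LYP-D3(BJ)/def2-SVP. At B3LYP-D3(BJ)/def2-SVP this step's barrier is 25.9 kcal/mol, at B3LYP-D3(BJ)/def2-TZVP 24.9 kcal/mol: a move by -1.0 kcal/mol. For that change the class's median is -1.3 kcal/mol over 92 steps computed alike; eight of ten lie between -2.4 kcal/mol and -0.2 kcal/mol; this step lies inside that span. The barrier at B3LYP-D3(BJ)/def2-SVP with the class's median added came within 1.1 kcal/mol of the barrier at B3LYP-D3(BJ)/def2-TZVP in eight of ten or more of these steps: allow for as much on a next step of the class. For this step the sum is 24.6 kcal/mol and the barrier at B3LYP-D3(BJ)/def2-TZVP 24.9 kcal/mol: 0.3 kcal/mol apart, within the allowance; without the median added the miss is 1.0 kcal/mol; this step is one of the 92 steps counted. On the same geometries the more reliable ωB97M-V/def2-TZVP gives this step a barrier of 33.4 kcal/mol.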